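Let us begin with what the forecaster could see and what it could not. It had the two structures, the bonds that change, the level, the medium and the questions asked; it had no number from the calculation. We put the same drawing on the board, so that we stand where it stood: `Fc1cccc([N:9]=[N+:4]=[N-:8])c1.O=[N+]([O-])[CH:6]=[CH2:5]>>O=[N+]([O-])[C@@H:6]1[N:9](c2cccc(F)c2)[N:4]=[N:8][CH2:5]1`.

The step drawn here, read from left to right, is a 1,3-dipolar cycloaddition of an azide to an alkene. Partner A is `[N-:8]=[N+:4]=[N:9]c1cccc(F)c1`, which bears N4, N8 and N9, and partner B is `[CH2:5]=[CH:6][N+](=O)[O-]`, which bears C5 and C6.

Let us read the drawing slowly. N9 carries the fluorinated aryl ring, N4 is the central nitrogen of the chain, and N8 is its terminal nitrogen. C6 carries the nitro group, and C5 is the methylene end of the alkene. Two new bonds close the ring, N9-C6 and N8-C5, and the product has a five-membered ring of N9, N4, N8, C5 and C6. In the drawing C6-C5 drops to a single bond, and N9-N4 drops to a single bond as well.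

What would somebody with only this drawing say? From the structures one would expect the nitro group on C6 to make the alkene strongly electron-poor and to polarize it toward C5. The forecaster mistook the terminal N8 for the nucleophilic end, which in an azide is the substituted nitrogen, here N9, and reasoned that N8 would attack C5. The forecaster thought that the main interaction should be donation from partner A toward partner B. It expected N8-C5 to be the shorter of the two forming bonds at the transition state, and it expected N9-C6 to stay longer because the nitro group would stabilize the charge gathering on C6. The forecaster argued that partner B should narrow the frontier-orbital gap and that the barrier should come down considerably. The forecaster concluded that bond formation should be intermediate at the transition state, and it judged that state central.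

Now we turn to the calculation. The path has a single stage. Let us stand at the saddle point and take the new bonds one at a time.

The optimised structure has N8-C5 at 1.98 Å at the transition state. The forecast of 2.05 Å for N8-C5 was 0.07 Å too long, which counts as a hit. The other new bond, on the nitrogen that carries the aryl ring, appears as N9-C6 at 2.18 Å. The forecast of 2.45 Å for N9-C6 was 0.27 Å too long. The closed ring, for comparison, carries N9-C6 at 1.43 Å at the product end of the path and N8-C5 at 1.47 Å.

How far have the bonds come by the saddle point? We need a common measure for that, and here the bond orders are of Wiberg's kind, in the IAO basis and the charges are IAO charges, at B3LYP-D3(BJ)/def2-SVP. The structure carries N8-C5 with a bond order of 0.46 at the transition state and N9-C6 with a bond order of 0.31. Among the bonds that the partners bring along we find N9-N4 with a bond order of 1.40, C6-C5 with a bond order of 1.46 and N8-N4 with a bond order of 2.07. Between the partners, partner A has given up 0.04 e of charge at the transition state, and partner B has taken up 0.04 e of charge at the transition state.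

Now we scale the new bonds against the whole path: N8-C5 stands at 45% of its change in bond order at the transition state, and N9-C6 stands at 30% of its change in bond order. On average the two forming bonds stand at 38% of their change in bond order. The blind forecast that the transition state would be central does not hold: this is an early transition state.

Now the energies, and here the level is ωB97M-V/def2-TZVP//B3LYP-D3(BJ)/def2-SVP in the gas phase, the energies are given in electronic energy and a barrier is counted from the complex of the two partners, unless something else is named. Over the whole step the calculation arrives at a reaction energy that comes to -27.1 kcal/mol between the minima at the two ends of the path, in electronic energy at ωB97M-V/def2-TZVP//B3LYP-D3(BJ)/def2-SVP in the gas phase.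

What does the climb cost each partner? Pulling the transition state apart into its two distorted partners, we find that the 23.3 kcal/mol of electronic energy to distort partner A, the 8.3 kcal/mol of electronic energy to distort partner B and the electronic interaction energy of -21.2 kcal/mol between them add up to the barrier of 10.4 kcal/mol in electronic energy above the separated molecules at B3LYP-D3(BJ)/def2-SVP in the gas phase.

Does a continuum medium move that climb from the separated molecules? Going from the gas phase to a conductor-like polarizable continuum model of acetonitrile at B3LYP-D3(BJ)/def2-SVP, in electronic energy, raises the barrier, counted from the separated molecules, by 1.4 kcal/mol. Going from the gas phase to the SMD (solvation model based on density) continuum model of acetonitrile at B3LYP-D3(BJ)/def2-SVP, in electronic energy, moves the barrier, counted from the separated molecules, by 0.1 kcal/mol: the two values count as about the same.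

The last question on the board is the climb from the complex of the two partners. For this step the calculation finds a barrier that comes to 21.7 kcal/mol above the complex of the two partners, in electronic energy at ωB97M-V/def2-TZVP//B3LYP-D3(BJ)/def2-SVP in the gas phase. The blind forecast of 15.0 kcal/mol for the barrier in electronic energy above the complex of the two partners at ωB97M-V/def2-TZVP//B3LYP-D3(BJ)/def2-SVP in the gas phase was 6.7 kcal/mol too low.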